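Which bonds change, and between which labelled atoms, in the step `C[C:6]1(C)C[C:9]1(N)[O:8][C:5](=O)O>>C[C:6](C)(C[C:9](N)=[O:8])[C:5](=O)O`? The ring of atoms in which the bonds change has four members at the saddle point: C5, C6, C9 and O8. In this step a carbon-carbon bond forms, a carbon-carbon bond breaks, a carbon-oxygen bond breaks and a carbon-oxygen single bond becomes a double bond; the steps of its class, steps that start from one molecule, taken from two public data sets and computed anew, all share this pattern of bonds between the same elements. The sorting looks at the changing bonds and at which of them share an atom, at nothing beyond in the molecule; the members hold up to 10 non-hydrogen atoms.

The reactant is a substituted cyclopropane. Its three-membered ring consists of C6, C9 and one methylene carbon. C6 carries two methyl groups, and its four bonds all lead to carbon atoms. C9 carries an amino group and O8, which gives this ring carbon two neighbours that are heteroatoms. O8 is bonded to C5, a carbonyl carbon that also bears a hydroxyl group, so the side chain on C9 is a carbonate half ester. In the reactant, C5 and C6 share no bond: the connection between them runs through O8 and C9.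

C9-C6 breaks, which opens the three-membered ring. C5-O8 breaks, which separates the carbonyl carbon from O8. C6-C5 forms, the one new bond between two atoms that were unconnected in the reactant. C9-O8 rises to a double bond. The product is an open chain in which C6 bears the carboxylic acid group built on C5, and that carbon takes the place that C9 held on C6. C9 is now the carbonyl carbon of a primary amide, and O8 is its carbonyl oxygen.

In this class one molecule passes through the saddle point; its barriers here are measured from the minimum at the reactant end of the path, at B3LYP-D3(BJ)/def2-SVP, on that level's own geometries and harmonic frequencies, the gas ideal at 1 atm, 298.15 K. The Gibbs free energy of activation is the electronic barrier plus the changes in zero-point energy and thermal enthalpy, plus the entropy term, which is minus the temperature times the change in entropy. For this step the calculation gives 52.3 kcal/mol in electronic energy and 50.5 kcal/mol in free energy: its correction is -1.8 kcal/mol. The class is counted over 101 steps: their median correction is -2.6 kcal/mol, and four in five of them fall between -4.7 kcal/mol and -1.3 kcal/mol; the step told here lies inside that range. To estimate a further step of this class, take 2.6 kcal/mol off its electronic barrier and expect to be within 2.1 kcal/mol, as for at least four in five counted steps. On this step the rule predicts 49.7 kcal/mol, the calculation finds 50.5 kcal/mol, 0.8 kcal/mol away, inside the margin.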